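The alkyne `CC(C)OC[C:9]#[CH:1]` ends in C1, which carries one hydrogen, and its other alkyne carbon, C9, carries a methylene group joined through an ether oxygen to an isopropyl group. The second reactant, the borane `C[BH:6]C`, has B6 bonded to two methyl groups and to H6. The product side holds one molecule, the alkenylborane `CC(C)OC/[CH:9]=[CH:1]/[B:6](C)C`. As drawn, from left to right, this step is a hydroboration of an alkyne by a free monomeric borane, boron and hydrogen adding to one side over four centres. Two bonds are new on the product side. C1-B6 forms, joining the terminal alkyne carbon to boron, and C9-H6 forms at the alkyne carbon that bears the methylene group. One bond breaks: B6-H6 is lost, and H6 passes from boron to C9. C1-C9, drawn triple in the alkyne, is drawn double in the product. In the product, C1 carries B6 and one hydrogen, while C9 carries the former H6 and the methylene group. Boron is bonded there to three carbons, C1 and the two methyl carbons, and it bears no hydrogen. Across the drawn double bond, B6 and the methylene group stand on opposite sides.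

Only the level of the energy changes: the geometries are those of B3LYP-D3(BJ)/def2-SVP; the comparison is of electronic energies in the gas phase; each reaction energy is taken between the separate, relaxed molecules of the two sides. This step's reaction energy is -56.2 kcal/mol at B3LYP-D3(BJ)/def2-SVP and -52.2 kcal/mol at ωB97M-V/def2-TZVP, a shift of +4.0 kcal/mol. In this class, with 104 steps counted, the median shift is +3.6 kcal/mol and eight of ten fall between +2.8 kcal/mol and +4.4 kcal/mol; this step is among those counted and lies inside that span. With a further step of this class in hand, the reaction energy at ωB97M-V/def2-TZVP is estimated as the one at B3LYP-D3(BJ)/def2-SVP plus 3.6 kcal/mol, usually to within 0.8 kcal/mol, as far as that span reaches from the median; the margin tells how well the one level can stand in for the other in this class, not how accurate either is. Worked on this step, -56.2 kcal/mol plus 3.6 kcal/mol makes -52.6 kcal/mol, against -52.2 kcal/mol at ωB97M-V/def2-TZVP, a gap of 0.4 kcal/mol, inside the margin.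

How often such an estimate holds was counted on some computed cases of the class; for further cases it may hold less often.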